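Four paths start from the same two molecules: what separates them, and how high is each barrier?

Let us begin with what the drawings show. The first molecule is the diene `CO[C:3]([CH:5]=[CH2:1])=[CH2:4]`. A methoxy group sits on C3, one of its two inner carbons. C3 is joined to the methylene end C4 by a double bond, and its other neighbour, C5, is joined by a double bond to the methylene end C1. The second molecule is the dienophile `O=[N+]([O-])/[CH:6]=[CH:8]/C(F)(F)F`. Its double bond joins C6, which bears the nitro group, to C8, which bears the trifluoromethyl group.

The diene ends C1 and C4 can meet C6 and C8 in two ways. Here is one of them as drawn: `CO[C:3]([CH:5]=[CH2:1])=[CH2:4].O=[N+]([O-])/[CH:6]=[CH:8]/C(F)(F)F>>CO[C:3]1=[CH:5][CH2:1][C@@H:6]([N+](=O)[O-])[C@H:8](C(F)(F)F)[CH2:4]1`. In this pairing C1-C6 and C4-C8 form, and its paths carry the name para. In the meta pairing C1-C8 and C4-C6 form. Either way the reacting atoms form a ring of six atoms at the transition state, and each pairing comes in an endo and an exo form, named by the nitro group. That gives four names: endo para, exo para, endo meta and exo meta. On each of them C5-C3 rises to a double bond, while C1-C5, C3-C4 and C6-C8 drop to single bonds.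

What could one say before any calculation? The forecaster reasoned that the methoxy group would make C4 the most nucleophilic carbon of the diene. The forecaster reasoned that the nitro group would pull density hardest from C8 and leave it the most electrophilic site. The forecaster thought that joining C4 to C8 would pair the strongest sites, and that the meta paths would suffer from a mismatch. The forecaster judged that this regiochemical gap should outweigh the endo-exo gap. Endo should stay below exo in both pairings, with the nitro group stabilising the endo transition state. The forecaster expected that the barriers would rise from endo para through exo para and endo meta to exo meta.

Energies are given in electronic energy at ωB97M-V/def2-TZVP//B3LYP-D3(BJ)/def2-SVP in the gas phase and a barrier is counted from the separated molecules, unless something else is named. The ranking of the four paths: the blind forecast that the barriers would rise in the order the endo para path, the exo para path, the endo meta path and the exo meta path holds as far as the calculation tells them apart: in rising order of the barrier in electronic energy above the separated molecules at ωB97M-V/def2-TZVP//B3LYP-D3(BJ)/def2-SVP in the gas phase: the endo para path, 10.2 kcal/mol, and the exo para path, 11.1 kcal/mol, about the same; the endo meta path, 12.3 kcal/mol; the exo meta path, 13.4 kcal/mol.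

Take the two para paths: the barrier in electronic energy above the separated molecules at ωB97M-V/def2-TZVP//B3LYP-D3(BJ)/def2-SVP in the gas phase of the endo para path and that of the exo para path lie 0.9 kcal/mol apart, which counts as about the same. The endo para path and the exo para path lie too close to name a winner. Turning to the meta paths, the barrier in electronic energy above the separated molecules at ωB97M-V/def2-TZVP//B3LYP-D3(BJ)/def2-SVP in the gas phase of the endo para path lies 2.1 kcal/mol below that of the endo meta path. The barrier in electronic energy above the separated molecules at ωB97M-V/def2-TZVP//B3LYP-D3(BJ)/def2-SVP in the gas phase of the endo para path lies 3.2 kcal/mol below that of the exo meta path. The whole series spans a range of 3.2 kcal/mol between the lowest and the highest value of the barrier in electronic energy above the separated molecules at ωB97M-V/def2-TZVP//B3LYP-D3(BJ)/def2-SVP in the gas phase in the series.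

What do the four transition states look like? By bond order is meant the Wiberg bond order in the IAO basis, by charge the IAO charge, at B3LYP-D3(BJ)/def2-SVP. The transition state is early in all four paths.

Begin with the new bonds of the para pairing, C1-C6 and C4-C8. C1-C6 has covered 12% of the way to its product bond order at the transition state of the endo para path, and C4-C8 has covered 37% of the way to its product bond order. At the transition state of the endo para path, C1-C6 is less advanced than C4-C8. Now the exo partner: C1-C6 has covered 18% of the way to its product bond order at the transition state of the exo para path, and C4-C8 has covered 45% of the way to its product bond order. C4-C8 is further along than C1-C6 at the transition state of the exo para path.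

The meta pairing makes its own two bonds, C1-C8 and C4-C6. C1-C8 has covered 35% of the way to its product bond order at the transition state of the endo meta path, and C4-C6 has covered 29% of the way to its product bond order. C1-C8 has covered 38% of the way to its product bond order at the transition state of the exo meta path, and C4-C6 has covered 29% of the way to its product bond order.

Charges let us set the pairings side by side at one atom. At C8 the two endo paths carry a charge of -0.15 e on C8 at the transition state of the endo para path and a charge of -0.21 e on C8 at the transition state of the endo meta path. The two exo paths carry a charge of -0.16 e on C8 at the transition state of the exo para path and a charge of -0.19 e on C8 at the transition state of the exo meta path.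

Now the products, each a six-membered ring with its methoxy group on a ring double bond. In rising order of the reaction energy in electronic energy between the separate, relaxed molecules of the two sides at ωB97M-V/def2-TZVP//B3LYP-D3(BJ)/def2-SVP in the gas phase: the endo para path, -55.4 kcal/mol, and the exo para path, -55.4 kcal/mol, and the endo meta path, -55.0 kcal/mol, and the exo meta path, -54.9 kcal/mol, about the same.

One further set of barriers remains: the endo para path has a 1.0 kcal/mol barrier in electronic energy above the separated molecules at B3LYP-D3(BJ)/def2-SVP in the gas phase on the endo para path, beside a 1.8 kcal/mol barrier in electronic energy above the separated molecules at B3LYP-D3(BJ)/def2-SVP in the gas phase on the exo para path. Next to these stand a 3.5 kcal/mol barrier in electronic energy above the separated molecules at B3LYP-D3(BJ)/def2-SVP in the gas phase on the endo meta path and a 5.3 kcal/mol barrier in electronic energy above the separated molecules at B3LYP-D3(BJ)/def2-SVP in the gas phase on the exo meta path.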